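`O=C1NC[CH2:8][O:4]1`

Two bonds to hydrogen have to go and one new bond has to appear. C8-H8a breaks, C8-H8b breaks, and H8a-H8b forms. Both hydrogens leave from the same carbon, the methylene carbon C8 next to the ring oxygen O4 in `O=C1NC[CH2:8][O:4]1`.

What is left when the two hydrogens have gone? The drawn products are dihydrogen, `[H][H]`, and the ring `O=C1NC[C-:8]=[O+:4]1`. In this ring C8 carries a formal negative charge and O4 a formal positive one, and C8-O4 rises to a double bond. The five-membered ring of the starting molecule stays closed, with the carbonyl group and the nitrogen untouched.

What does the arrangement of the reacting atoms look like at the saddle point? C8, H8a and H8b form a three-membered ring there. O4 lies outside this ring, attached to it through C8-O4.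

Where were the geometries found? The saddle point and the minima on both sides of it were optimised at B3LYP-D3(BJ)/def2-SVP in the gas phase. Every other level enters as a single point on those geometries. The convention for what comes next is this: unless something else is named, an energy here is an electronic energy at B3LYP-D3(BJ)/def2-SVP in the gas phase, and a barrier is counted from the minimum at the reactant end of the path.

How high is the barrier of this step, and by how much does its value depend on the level named with it? The shifts are taken up ahead of the barriers, starting from the geometry's own level.

What does leaving out the dispersion correction do, with the basis set kept? Here, in electronic energy in the gas phase, the change from B3LYP-D3(BJ)/def2-SVP to B3LYP/def2-SVP//B3LYP-D3(BJ)/def2-SVP moves the barrier, counted from the minimum at the reactant end of the path, by 0.7 kcal/mol, which counts as about the same.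

What does the single point at the third level do? For this one, in electronic energy in the gas phase, the change from B3LYP-D3(BJ)/def2-SVP to ωB97M-V/def2-TZVP//B3LYP-D3(BJ)/def2-SVP raises the barrier, counted from the minimum at the reactant end of the path, by 3.5 kcal/mol.

Now the barriers themselves, in the same order of levels. For the loss of H8a and H8b from C8, the geometry's own level yields an 89.9 kcal/mol barrier in electronic energy above the minimum at the reactant end of the path at B3LYP-D3(BJ)/def2-SVP in the gas phase.

The single point with the dispersion correction left out comes out as a 90.6 kcal/mol barrier in electronic energy above the minimum at the reactant end of the path at B3LYP/def2-SVP//B3LYP-D3(BJ)/def2-SVP in the gas phase.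

The remaining single point has a 93.4 kcal/mol barrier in electronic energy above the minimum at the reactant end of the path at ωB97M-V/def2-TZVP//B3LYP-D3(BJ)/def2-SVP in the gas phase.

What separates the two ends of the path? Between `O=C1NCCO1` and the pair of products, the calculation finds a 78.1 kcal/mol reaction energy in electronic energy between the minima at the two ends of the path at B3LYP-D3(BJ)/def2-SVP in the gas phase.

The second level has a 77.7 kcal/mol reaction energy in electronic energy between the minima at the two ends of the path at B3LYP/def2-SVP//B3LYP-D3(BJ)/def2-SVP in the gas phase.

The third level returns a 76.2 kcal/mol reaction energy in electronic energy between the minima at the two ends of the path at ωB97M-V/def2-TZVP//B3LYP-D3(BJ)/def2-SVP in the gas phase.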